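On the azide side of `CS(=O)(=O)[N:2]=[N+:6]=[N-:4].C[C:8]#[C:5]c1ccoc1>>CS(=O)(=O)[n:2]1[n:6][n:4][c:8](C)[c:5]1-c1ccoc1`, N2 carries a methylsulfonyl group, and on the alkyne side C5 carries a furan ring and C8 a methyl group. N6 sits between N2 and N4, and N4 is the bare end of the azide. Two bonds form, N2-C5 and N4-C8. The drawn product holds a new ring of five atoms, three nitrogens and two carbons.

The step drawn here, read from left to right, is a 1,3-dipolar cycloaddition of an azide to an alkyne.

From these groups one would expect the sulfonyl group to make the azide more electrophilic. The furan ring and the methyl group should raise the occupied orbital of the alkyne. The forecaster reasoned that this pairing would bring the barrier below that of an unactivated azide and alkyne. It reasoned that an internal alkyne would add a cost, as would the sulfonyl-bearing nitrogen meeting the furan-bearing carbon. The forecaster expected energy to be released as two new sigma bonds replace pi bonds. It expected the new ring to add to that release. It thought that the sulfonyl group and the lost conjugation of the furan ring would take some of it back.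

To put a figure on the climb, unless the sentence names something else, read every energy as electronic energy at ωB97M-V/def2-TZVP on geometries from B3LYP-D3(BJ)/def2-SVP in the gas phase and every barrier as measured from the separated molecules. The saddle point comes out with a barrier of 20.9 kcal/mol above the separated molecules, in electronic energy at ωB97M-V/def2-TZVP//B3LYP-D3(BJ)/def2-SVP in the gas phase. The blind forecast of 22.0 kcal/mol for the barrier in electronic energy above the separated molecules at ωB97M-V/def2-TZVP//B3LYP-D3(BJ)/def2-SVP in the gas phase lies 1.1 kcal/mol over the calculated value and counts as a hit.

That figure is bare electronic energy, and a chemist will want to know what the other kinds of energy make of it. Zero-point energy is the vibrational energy that a molecule keeps even at absolute zero. With that term in, the step has a barrier of 21.6 kcal/mol above the separated molecules, in electronic energy with zero-point energy at ωB97M-V/def2-TZVP//B3LYP-D3(BJ)/def2-SVP in the gas phase. Enthalpy comes next, with a barrier of 21.2 kcal/mol above the separated molecules, in enthalpy at ωB97M-V/def2-TZVP//B3LYP-D3(BJ)/def2-SVP in the gas phase. Free energy then brings a barrier of 35.6 kcal/mol above the separated molecules, in free energy (harmonic, 1 atm) at ωB97M-V/def2-TZVP//B3LYP-D3(BJ)/def2-SVP in the gas phase. Treating the low modes after Grimme brings a barrier of 35.8 kcal/mol above the separated molecules, in free energy (low modes after Grimme, 1 atm) at ωB97M-V/def2-TZVP//B3LYP-D3(BJ)/def2-SVP in the gas phase. A change of standard state brings a barrier of 33.7 kcal/mol above the separated molecules, in free energy (harmonic, 1 M) at ωB97M-V/def2-TZVP//B3LYP-D3(BJ)/def2-SVP in the gas phase. With both changes the step has a barrier of 34.0 kcal/mol above the separated molecules, in free energy (low modes after Grimme, 1 M) at ωB97M-V/def2-TZVP//B3LYP-D3(BJ)/def2-SVP in the gas phase.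

All of these count from the separated molecules. The two partners also form a complex at the reactant end of the path, and that minimum is a second starting point. Seen from there, the same saddle point has a barrier of 27.8 kcal/mol above the complex of the two partners, in electronic energy at ωB97M-V/def2-TZVP//B3LYP-D3(BJ)/def2-SVP in the gas phase. Free energy from that start brings a barrier of 29.9 kcal/mol above the complex of the two partners, in free energy (harmonic, 1 atm) at ωB97M-V/def2-TZVP//B3LYP-D3(BJ)/def2-SVP in the gas phase.

Now for where the step leads. The path ends with a reaction energy that comes to -54.6 kcal/mol between the minima at the two ends of the path, in electronic energy at ωB97M-V/def2-TZVP//B3LYP-D3(BJ)/def2-SVP in the gas phase. The same two minima show a reaction energy that comes to -53.2 kcal/mol between the minima at the two ends of the path, in electronic energy at B3LYP-D3(BJ)/def2-SVP in the gas phase. The two sides show a reaction energy that comes to -63.3 kcal/mol between the separate, relaxed molecules of the two sides, in electronic energy at ωB97M-V/def2-TZVP//B3LYP-D3(BJ)/def2-SVP in the gas phase. The blind forecast of -52.0 kcal/mol for the reaction energy in electronic energy between the separate, relaxed molecules of the two sides at ωB97M-V/def2-TZVP//B3LYP-D3(BJ)/def2-SVP in the gas phase lies 11.3 kcal/mol over the calculated value.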